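`O=[S:5]1(=O)[CH2:6][C:2](c2ccccc2)=[C:1](c2ncco2)[CH2:8]1>>O=[S:5]=O.c1ccc([C:2](=[CH2:6])[C:1](c2ncco2)=[CH2:8])cc1`

`COC(=O)[C:1]1=[C:2](c2ccccc2)[CH2:6][S:5](=O)(=O)[CH2:8]1>>COC(=O)[C:1]([C:2](c1ccccc1)=[CH2:6])=[CH2:8].O=[S:5]=O`

The two reactions shown share their class: either one, taken from left to right as drawn, is a cheletropic loss of sulfur dioxide from a 3-sulfolene to a diene.

Both the oxazol-2-yl member and the methoxycarbonyl member have a single molecule on the left-hand side, built on the same five-membered ring. In that ring S5 carries two oxygen atoms and is bonded to the methylene carbons C6 and C8, while C2, which bears the phenyl group, is double-bonded to C1. Each right-hand side holds two molecules: sulfur dioxide, which contains S5, and an open-chain diene, which contains the carbon chain C6, C2, C1, C8.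

The bonds that change are the same in both members. C6-S5 and C8-S5 break, and neither stands on the right-hand side. C6-C2 rises to a double bond, and so does C1-C8, which makes C6 and C8 the methylene ends of the diene. C2-C1 drops to a single bond and links the two double bonds of the diene.

The one group that is changed stands on C1. In the oxazol-2-yl member it is the oxazol-2-yl ring, joined to C1 through the ring carbon between its nitrogen and its oxygen. In the methoxycarbonyl member it is the methoxycarbonyl group, joined to C1 through its carbonyl carbon. On the left-hand side the group thus sits on an atom whose bonds change, two bonds from S5 by way of C8. On the right-hand side it sits on that same atom, now an inner carbon of the diene, between C2 and the methylene end C8.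

Right-hand side less left-hand side, taken between the separate, relaxed molecules of the two sides: that is either member's reaction energy; two reaction energies within 1.0 kcal/mol of each other are too close to call; otherwise the more negative one is named as the lower; what is compared throughout is the electronic reaction energy in the gas phase; at neither level is a structure relaxed again: reactants and products stand as optimised at B3LYP-D3(BJ)/def2-SVP.

Taken at B3LYP-D3(BJ)/def2-SVP, the reaction energy is 10.6 kcal/mol in the oxazol-2-yl member's case and 9.0 kcal/mol in the methoxycarbonyl member's: the methoxycarbonyl member is lower in reaction energy by 1.6 kcal/mol.

At ωB97M-V/def2-TZVP the reaction energy of the oxazol-2-yl member is 18.8 kcal/mol and that of the methoxycarbonyl member 17.2 kcal/mol; the difference comes to 1.6 kcal/mol, and the lower value belongs to the methoxycarbonyl member.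

The difference, the methoxycarbonyl member's reaction energy less the oxazol-2-yl member's, is itself a reaction energy: that of a formal exchange, the methoxycarbonyl member's reaction run forwards and the oxazol-2-yl member's run backwards.

On going from B3LYP-D3(BJ)/def2-SVP to ωB97M-V/def2-TZVP the reaction energy of the oxazol-2-yl member shifts by +8.2 kcal/mol, the one of the methoxycarbonyl member by +8.2 kcal/mol: the difference stays at -1.6 kcal/mol, the same to the tenth.

The count for this class covers 397 pairs built from 293 reactions: the median shift of a reaction energy is 9.1 kcal/mol in size, the median change of a difference 0.7 kcal/mol; eight in ten differences change by 1.5 kcal/mol or less; a lower member can be named at B3LYP-D3(BJ)/def2-SVP in 300 pairs: at ωB97M-V/def2-TZVP the same member is lower in 269, the other in none, and the call is too close in 31; this pair is part of that count.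

If a further pair from the class is to be judged, no correction is applied: the difference at B3LYP-D3(BJ)/def2-SVP is taken over at ωB97M-V/def2-TZVP, and eight times out of ten that misses by 1.5 kcal/mol or less; of the 300 ranked pairs the ranking survives in 269; for a single reaction energy the median shift is 9.1 kcal/mol, two times the difference's 0.7 kcal/mol or more; the 1.5 kcal/mol reflects how the differences scatter, not how accurate either level is.

The rule holds exactly here: the difference is the same to the tenth at both settings; the ranking is the same both times: the methoxycarbonyl member lies lower at B3LYP-D3(BJ)/def2-SVP and at ωB97M-V/def2-TZVP.

How often such an estimate holds was counted on some computed cases of the class; for further cases it may hold less often.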